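The ethyl member: `CCc1ccc[n:7][c:5]1[N:2]=[N+:1]=[N-:6]>>CCc1ccc[n:7]2[c:5]1[n:2][n:1][n:6]2`
The tert-butyl member: `CC(C)(C)c1ccc[n:7][c:5]1[N:2]=[N+:1]=[N-:6]>>CC(C)(C)c1ccc[n:7]2[c:5]1[n:2][n:1][n:6]2`

Each of the two reactions drawn here, read from left to right, is an azide-tetrazole ring closure.

One swap separates the two drawings: the ethyl group of the ethyl member is a tert-butyl group in the tert-butyl member, on the same ring carbon. Each reactant is a pyridine with two neighbouring substituents, the azide chain and that alkyl group. Ring nitrogen N7 is bonded to C5, and C5 carries the azide, which runs through N2 and N1 to the terminal N6. As drawn, N1 has a formal plus charge and N6 a formal minus charge. For both members, the new bond is N7-N6, and it closes a ring through C5, N2 and N1. This is the one bond that forms, and no bond breaks as drawn: nothing leaves the molecule. C5-N2 gains double-bond character. The changed group sits on the ring carbon bonded to C5; that carbon neither gains nor loses a bond, and it stands two bonds from N7. Each product is an isomer of its reactant, neutral as drawn: a fused bicycle of a six-membered ring and a five-membered tetrazole ring, with the alkyl group still on its ring carbon. C5 and N7 are the two atoms shared by the rings.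

Two barriers that lie 1.0 kcal/mol or less apart count as too close to call; the geometries come from B3LYP-D3(BJ)/def2-SVP for both kinds of energy, the harmonic frequencies from the same level; the numbers compared are barriers at B3LYP-D3(BJ)/def2-SVP in the gas phase; either member's barrier starts from the reactant at its lowest located minimum; for the free energies every molecule counts as an ideal gas at 1 atm and 298.15 K.

In electronic energy the calculation gives 19.5 kcal/mol for the ethyl member and 18.3 kcal/mol for the tert-butyl member: the tert-butyl member has the lower barrier, by 1.2 kcal/mol.

In free energy the barrier is 19.8 kcal/mol for the ethyl member and 18.6 kcal/mol for the tert-butyl member; between the two lies a gap of 1.2 kcal/mol, the tert-butyl member being the lower.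

Between electronic energy and free energy the two barriers move by +0.3 kcal/mol (the ethyl member) and +0.3 kcal/mol (the tert-butyl member); the gap, the tert-butyl member's barrier less the ethyl member's, stays at -1.2 kcal/mol: unchanged to the tenth.

With 442 pairs of 386 reactions of this class counted, by size, the median move is 0.3 kcal/mol for a barrier and 0.1 kcal/mol for a gap, and eight gaps of ten move by 0.3 kcal/mol or less; of the 85 pairs whose gap is called in electronic energy, the order in free energy is the same in 82, the reverse in none and too close to call in 3; this pair is among those counted.

Turning to a further pair of the class, what the gap is in electronic energy serves as the estimate in free energy, and eight of ten stay within 0.3 kcal/mol of that; a single barrier is another matter: its median move, 0.3 kcal/mol, is at least twice the gap's, 0.1 kcal/mol; what is counted is what the change of the kind of energy does to a pair's gap, not the error of the harmonic treatment.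

This pair's own move of the gap, 0.0 kcal/mol, lies within the 0.3 kcal/mol that covers eight cases of ten; the tert-butyl member has the lower barrier in electronic energy and in free energy alike: the order holds.

How often such an estimate holds was counted on some computed cases of the class; for further cases it may hold less often.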